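`C[N+:4](C)([CH2:6][CH3:7])[CH-:9][c:3]1cccc(F)c1`

The bonds to be made and broken are H7-C9, H7-C7 and C6-N4, and the labels of the reaction as drawn mark their heavy atoms: `C[N+:4](C)([CH2:6][CH3:7])[CH-:9][c:3]1cccc(F)c1>>[CH2:7]=[CH2:6].C[N:4](C)[CH2:9][c:3]1cccc(F)c1`.

As drawn, from left to right, this step is an alpha',beta elimination of a free ammonium ylide over five centres, the ylide carbon taking the beta hydrogen, giving an alkene and a tertiary amine.

What does the reactant carry at its reacting atoms? It is one overall neutral molecule with two formal charges, positive on N4 and negative on C9. N4 bears four carbons: two methyl groups, C6 and C9. C6 is a methylene carbon joined to C7, and C7 is a methyl carbon with H7 among its three hydrogens. C9 holds one hydrogen and links N4 to C3, a carbon of a benzene ring whose fluorine stands meta to C3.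

Which atoms does the hydrogen connect? H7-C7 breaks and H7-C9 forms. In the reactant, the chain from C7 to C9 runs through C6 and N4.

What separates the two products? C6-N4 breaks, and this parts the two-carbon unit from the nitrogen.

What is new in the products? One product is ethene, in which C7-C6 rises to a double bond. The other is the amine, in which C9 now bears two hydrogens and N4 bears three carbons, each of these atoms with a formal charge of zero.

B3LYP-D3(BJ)/def2-SVP for energies, geometries and harmonic frequencies alike, an ideal gas at 298.15 K and 1 atm; in this class one molecule passes through the saddle point, and barriers count from the reactant at its lowest located minimum. Zero-point energy, thermal enthalpy and entropy all change on the way up; the first two changes, and minus the temperature times the third, make the electronic barrier a free energy of activation. -2.9 kcal/mol: that is the correction of this step, whose barrier is 9.6 kcal/mol in electronic energy and 6.7 kcal/mol in free energy. With 35 of the class's steps counted the median correction is -2.9 kcal/mol; four in five range from -4.2 kcal/mol to -1.5 kcal/mol; the step told here lies inside that range. With 2.9 kcal/mol taken off, the electronic barrier met the barrier in free energy within 1.4 kcal/mol in at least four of five counted steps; the same serves for a further step of the class. 9.6 kcal/mol less 2.9 kcal/mol leaves 6.7 kcal/mol; computed: 6.7 kcal/mol; the gap, 0.0 kcal/mol, lies inside the margin.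

How often such an estimate holds was counted on some computed cases of the class; for further cases it may hold less often.

On the same geometries the more reliable ωB97M-V/def2-TZVP gives this step an electronic barrier of 19.5 kcal/mol.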